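Question: which bonds have to be made and broken in `COc1ccc([C:1]#[N+:7][CH2-:2])cc1.FC(F)C[C:9]#[CH:5]>>COc1ccc([C:1]2=[N:7][CH2:2][CH:5]=[C:9]2CC(F)F)cc1`, and what barrier does the calculation assign to this step?

No bond has to be broken, and two bonds have to be made, C1-C9 and C2-C5.

As drawn, from left to right, this step is a 1,3-dipolar cycloaddition of a nitrile ylide to an alkyne.

The first molecule, `[CH2-:2][N+:7]#[C:1]c1ccc(OC)cc1`, is the nitrile ylide. Its reacting chain runs from C1 through N7 to C2. A triple bond joins C1 to N7, N7 bears a formal positive charge, and C2 is a methylene end with a formal negative charge. C1 carries a phenyl ring, and that ring bears a methoxy group para to C1.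

The second molecule, `[CH:5]#[C:9]CC(F)F`, is a terminal alkyne, and its triple bond joins C9 to C5. C5 bears one hydrogen. C9 bears a difluoroethyl group, a methylene linked to a carbon with two fluorines and one hydrogen.

The two ends of the ylide chain meet the two ends of the alkyne: C1 bonds to the substituted carbon C9, and C2 bonds to the terminal carbon C5.

The product `COc1ccc([C:1]2=[N:7][CH2:2][CH:5]=[C:9]2CC(F)F)cc1` is neutral in its formal charges. Its new five-membered ring holds C1, N7, C2, C5 and C9, with a double bond at C9-C5 and a double bond between C1 and N7. In this ring C1 bears the phenyl ring, C9 the difluoroethyl group and C5 its hydrogen, and C2 is a methylene group.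

The two barriers are taken from the separated molecules; one level serves throughout, B3LYP-D3(BJ)/def2-SVP, for geometries and harmonic frequencies too; free energies are for ideal gases at 1 atm each, 298.15 K; in this class two molecules meet at the saddle point. Three terms lead from the electronic barrier to the free energy of activation: zero-point energy, thermal enthalpy, and minus the temperature times the entropy, each as a change. For this step the calculation gives 4.6 kcal/mol in electronic energy and 17.3 kcal/mol in free energy: its correction is +12.7 kcal/mol. The entropy term alone comes to +12.1 kcal/mol: at the saddle point two molecules move as one unit, and free motion has turned into vibration. Over 167 counted steps of the class: a median correction of +12.6 kcal/mol, +11.6 kcal/mol to +13.7 kcal/mol for four in five; this step's correction lies inside that range. On a further step of the class add 12.6 kcal/mol to the electronic barrier and keep a margin of 1.1 kcal/mol: that held in at least four of five counted steps. Here: 4.6 kcal/mol plus 12.6 kcal/mol makes 17.2 kcal/mol, against 17.3 kcal/mol computed: 0.1 kcal/mol apart, inside the margin.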